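Notes for later, so I can reread this step cold. The forecaster could see the structures, the bonds that change, the level of theory, the medium and what was asked; it could see no number from the calculation. What it had in front of it was this: `C/[N+:9]([CH2-:4])=[CH:7]/[C:8](C)=O.CC(=O)O[CH:1]=[CH2:5]>>CC(=O)O[C@H:1]1[CH2:4][N:9](C)[C@H:7]([C:8](C)=O)[CH2:5]1`.

As drawn, from left to right, this step is a 1,3-dipolar cycloaddition of an azomethine ylide to an alkene.

Partner A is `[CH2-:4]/[N+:9](C)=[CH:7]\[C:8](C)=O`, which bears C4, C7, C8 and N9, and partner B is `[CH2:5]=[CH:1]OC(C)=O`, which bears C1 and C5.

Reading the structures first. In partner A, C4 is a methylene end on N9 and carries the formal negative charge. N9 carries the formal positive charge and a methyl group, and it is double-bonded to C7. C7 holds a hydrogen and, through C8, an acetyl group. Partner B is an alkene: C1 bears the acetoxy group through its oxygen, and C5 is the terminal methylene. Two bonds form, C7-C5 and C4-C1, and C5-C1 and C7-N9 each drop to a single bond. The product as drawn holds a five-membered ring with one nitrogen in it.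

Now the forecaster's line of thought, from those drawings alone. The forecaster reasoned, probably mistakenly, that C4, as a bare methylene end, would be the nucleophilic end of partner A; in this ylide that end is more likely the enolate-like C7. It reasoned that the acetyl group would pull electron density away from C7 and would make C7 the electrophilic, delocalised end, which is probably also a mistake, as the electrophilic end is more likely the iminium-like C4. It thought that the ester oxygen would push electrons into the double bond of partner B and that C5 would be nucleophilic and C1 electrophilic. On the forecaster's premises, C4 meeting C1 would pair a nucleophile with an electrophile, so the forecaster expected that bond to be the shorter one at the transition state, and it expected C7-C5 to be much longer. The forecaster judged partner A a reactive dipole, and it thought that the acetyl group would help the dipole pair with this alkene. From this the forecaster inferred a figure for the barrier, and it expected an early transition state.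

Then the calculation. The path runs in one stage, and the saddle point has a single imaginary frequency of 397i cm-1. How high is the climb? What follows is electronic energy at B3LYP-D3(BJ)/def2-TZVP on geometries from B3LYP-D3(BJ)/def2-SVP in the gas phase, with each barrier counted from the separated molecules, wherever nothing else is named. The calculation gives a 5.3 kcal/mol barrier at B3LYP-D3(BJ)/def2-TZVP//B3LYP-D3(BJ)/def2-SVP in the gas phase, in electronic energy, above the separated molecules. The blind forecast of 14.0 kcal/mol for the barrier in electronic energy above the separated molecules at B3LYP-D3(BJ)/def2-TZVP//B3LYP-D3(BJ)/def2-SVP in the gas phase lies 8.7 kcal/mol over the calculated value. For the whole step there is a -44.8 kcal/mol reaction energy at B3LYP-D3(BJ)/def2-TZVP//B3LYP-D3(BJ)/def2-SVP in the gas phase, in electronic energy, between the separate, relaxed molecules of the two sides.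

Next, the frontier orbitals of the two separate molecules. Partner A has the HOMO of partner A at -5.2 eV at B3LYP-D3(BJ)/def2-SVP and the LUMO of partner A at -1.3 eV at B3LYP-D3(BJ)/def2-SVP. Partner B has the HOMO of partner B at -7.0 eV at B3LYP-D3(BJ)/def2-SVP and the LUMO of partner B at -0.5 eV at B3LYP-D3(BJ)/def2-SVP. Pairing them across the two molecules, the gap from the HOMO of partner A to the LUMO of partner B at B3LYP-D3(BJ)/def2-SVP, 4.7 eV, is smaller than the gap from the HOMO of partner B to the LUMO of partner A at B3LYP-D3(BJ)/def2-SVP, 5.7 eV.

How close have the reacting carbons come at the saddle point? The optimised structure has a C7-C5 distance of 2.48 Å at the transition state. The forecast of 2.58 Å for C7-C5 is 0.10 Å longer than the calculated value and counts as a hit. On the other new bond, the geometry shows a C4-C1 distance of 2.19 Å. The forecast of 2.20 Å for C4-C1 is 0.01 Å longer than the calculated value and counts as a hit. In the closed ring the two distances are a C7-C5 distance of 1.58 Å at the product end of the path and a C4-C1 distance of 1.54 Å. The motion across the barrier divides up as well: C7-C5 makes up 30% of the stretching of the two forming bonds in the imaginary mode, and C4-C1 makes up 70% of the stretching of the two forming bonds in the imaginary mode.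

Now the electrons, with one convention to fix: by bond order is meant the Wiberg bond order in the IAO basis, by charge the IAO charge, at B3LYP-D3(BJ)/def2-SVP. Which way does charge go between the partners? At the saddle point, partner A has given up 0.09 e of charge at the transition state, and partner B has taken up 0.09 e of charge at the transition state. How much bonding is in place there? The new bonds show a bond order of 0.26 for C7-C5 at the transition state and a bond order of 0.37 for C4-C1. Among the bonds already present in the reactants, the calculation has a bond order of 1.55 for C5-C1, a bond order of 1.14 for C7-C8 and a bond order of 1.33 for C4-N9. Set against the whole path, C7-C5 has made 27% of its change in bond order, and C4-C1 has made 38% of its change in bond order. On average the two forming bonds stand at 32% of their change in bond order. The blind forecast that the transition state would be early holds: this is an early transition state. This step's reaction energy is better taken from ωB97M-V/def2-TZVP, which on the same geometries gives -57.8 kcal/mol.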